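`C[CH:9]=[N+:4]=[N-:2].FC(F)[C:8]#[CH:7]`

The question is where the transition state of this step lies and how high its barrier stands.

The ring in which the bonds change has five atoms: C9, N4 and N2 from one partner, C8 and C7 from the other. The step as drawn is `C[CH:9]=[N+:4]=[N-:2].FC(F)[C:8]#[CH:7]>>C[C@@H:9]1[N:4]=[N:2][C:8](C(F)F)=[CH:7]1`. The step drawn here, read from left to right, is a 1,3-dipolar cycloaddition of a diazo compound to an alkyne.

In the partner on the left, `C[CH:9]=[N+:4]=[N-:2]`, C9 carries a methyl group and one hydrogen and is doubly bonded to N4. N4 bears the formal positive charge, and N2, at the end of the chain, bears the formal negative charge. In the other partner, `[CH:7]#[C:8]C(F)F`, C8 carries the difluoromethyl group and is triply bonded to C7, which carries one hydrogen.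

Two bonds form: C9-C7 and N2-C8. Each new bond links an end of the chain C9, N4, N2 to one alkyne carbon: C9 to C7, and N2 to C8. C9-N4 drops to a single bond, and C7-C8 drops to a double bond. The product, `C[C@H:9]1[CH:7]=[C:8](C(F)F)[N:2]=[N:4]1`, is drawn as a ring of five atoms. Read around the ring, the atoms run C9, N4, N2, C8, C7. C9 keeps its methyl group and its hydrogen, C8 keeps the difluoromethyl group, and C7 keeps its hydrogen. As drawn, N4 and N2 are joined by a double bond in the ring.

Now to the path itself, from the reactant end to the product end. Unless something else is named, an energy here is an electronic energy at B3LYP-D3(BJ)/def2-SVP in the gas phase and a barrier is counted from the complex of the two partners. The bond orders are of Wiberg's kind, in the IAO basis.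

Where does the transition state lie? The transition state lies at 30% of the stretch of the path in which the bonds change. How long are C9-C7 and N2-C8 at that point? 30% into the stretch of the path in which the bonds change, the electronic energy at B3LYP-D3(BJ)/def2-SVP in the gas phase stands at 13.0 kcal/mol above the complex of the two partners; C9-C7 is 2.23 Å long (bond order 0.30), N2-C8 is 2.40 Å long (0.21).

How high is the barrier? In the calculation the climb comes out as a 13.0 kcal/mol barrier at B3LYP-D3(BJ)/def2-SVP in the gas phase, in electronic energy, above the complex of the two partners. Beside it stands a 14.0 kcal/mol barrier at ωB97M-V/def2-TZVP//B3LYP-D3(BJ)/def2-SVP in the gas phase, in electronic energy, above the complex of the two partners.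

How far have the two forming bonds come at the transition state? At the transition state the two forming bonds stand, on average, at 24% of their change in bond order; under 40% counts as early and over 60% as late, so it is early; the per cent of the stretch measures something else, the place on the way.

The atoms to look at next are again C9 and C7, and N2 and C8. 73% into the stretch of the path in which the bonds change, the electronic energy at B3LYP-D3(BJ)/def2-SVP in the gas phase stands at 19.0 kcal/mol below the complex of the two partners; C9-C7 is 1.64 Å long (bond order 0.91), N2-C8 is 1.94 Å long (0.71). At 73% of that stretch the path is not yet at its end: the energy there lies 35.1 kcal/mol above the minimum at the product end of the path. Over the step the calculation finds a -54.1 kcal/mol reaction energy at B3LYP-D3(BJ)/def2-SVP in the gas phase, in electronic energy, between the minima at the two ends of the path.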